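`C[O:9][CH2:2][N:1]=[C:5](N)N`

Bonds to make and break here: C5-O9 and C2-O9, to be read off `C[O:9][CH2:2][N:1]=[C:5](N)N>>C[O:9][C:5](N)(N)[N:1]=[CH2:2]`. Sorted by what happens to the bonds, this step stands with steps that start from one molecule, from a public data set, recomputed at one level, in which likewise a carbon-oxygen bond forms, a carbon-oxygen bond breaks, a carbon-nitrogen single bond becomes a double bond and a carbon-nitrogen double bond becomes a single bond. Membership goes by the changing bonds and by which of them share an atom, not by what else the molecule bears; the largest member has 9 non-hydrogen atoms.

Note to self, the reactant first. It is one neutral molecule, a guanidine, and the product is an isomer of it. The central carbon C5 carries two amino groups and a double bond to N1. N1 has no hydrogen; its other substituent is a methoxymethyl group, attached through the methylene carbon C2. C2 stands between two heteroatoms, N1 and O9, and carries two hydrogens. O9 links C2 to a methyl group, and that methyl carbon is outside the reacting atoms. Read along its bonds, the reacting chain is O9, C2, N1, C5, with O9 and C5 at its two ends. Neither side of the drawing has a formal charge.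

Now the changes. C5-O9 forms and C2-O9 breaks, in the same step. C5-N1 drops to a single bond and C2-N1 rises to a double bond. At the saddle point C2, N1, C5 and O9 make up a ring of four atoms. The product is an imine with a terminal methylene: C2 now bears its two hydrogens and the double bond to N1, and C5 is a saturated carbon with four single bonds, to two amino nitrogens, to N1 and to the methoxy oxygen O9.

Measured from the minimum at the reactant end of the path, the two barriers share one level, B3LYP-D3(BJ)/def2-SVP, which also gave geometries and harmonic frequencies; the gas counts as ideal, 1 atm, 298.15 K; in this class one molecule passes through the saddle point. A free energy of activation holds more than the electronic barrier: the changes in zero-point energy and thermal enthalpy, and the entropy change times minus the temperature. A correction of -3.3 kcal/mol leads from this step's barrier of 56.6 kcal/mol in electronic energy to 53.3 kcal/mol in free energy. Over 66 counted steps of the class: a median correction of -1.5 kcal/mol, -2.9 kcal/mol to -0.5 kcal/mol for four in five; this step's correction lies under that range. The rule to carry over: electronic barrier less 1.5 kcal/mol gives the barrier in free energy, within 1.4 kcal/mol for at least four in five counted steps. Here: 55.1 kcal/mol with the median correction, 53.3 kcal/mol by the calculation: 1.8 kcal/mol apart, outside the margin.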